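`CC(C)C/[CH:2]=[CH:4]/[CH2:7][SiH:9](C)C>>CC(C)C[C@H:2]([CH:4]=[CH2:7])[SiH:9](C)C`

`C[SiH:9](C)[CH2:7]/[CH:4]=[CH:2]/C(F)(F)F>>C[SiH:9](C)[C@H:2](C(F)(F)F)[CH:4]=[CH2:7]`

As drawn, from left to right, either reaction is a 1,3-silyl shift of an allylsilane.

Common to the isobutyl member and the trifluoromethyl member is the reacting core: a three-carbon allyl chain of C7, C4 and C2, with Si9 attached to the methylene carbon C7 and a double bond between C4 and C2. Si9 carries two methyl groups and one hydrogen, and these stay on it from reactant to product. In both reactions the Si9-C2 bond forms and the Si9-C7 bond breaks. C4-C2 drops to a single bond, and C7-C4 rises to a double bond. The one group that is changed sits on C2: the isobutyl member has an isobutyl group there, attached through its methylene carbon, and the trifluoromethyl member has a trifluoromethyl group, a carbon bearing three fluorines. C2 is an atom that gains a bond to Si9, and the changed group stands directly on it. Each product has Si9 on C2, which also bears one hydrogen, the changed group and a vinyl group made of C4 and C7. C7 ends as a terminal methylene carbon, and C2 is a stereocentre as drawn.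

The zero of both barriers is the reactant at its lowest located minimum; electronic energy and the level B3LYP-D3(BJ)/def2-SVP apply to every barrier here; at 1.0 kcal/mol or less a gap counts as too close to call; no structure is optimised anew in the solvent model: the geometries are the gas-phase ones. The barriers in the gas phase are 51.3 kcal/mol for the isobutyl member and 49.0 kcal/mol for the trifluoromethyl member; between the two lies a gap of 2.3 kcal/mol, the trifluoromethyl member being the lower. The isobutyl member's barrier stands at 51.0 kcal/mol and the trifluoromethyl member's at 48.4 kcal/mol in a conductor-like polarizable continuum model of toluene; the gap is 2.6 kcal/mol, and the lower barrier is the trifluoromethyl member's. Going from the gas phase to the conductor-like model of toluene, the barrier of the isobutyl member moves by -0.3 kcal/mol, that of the trifluoromethyl member by -0.6 kcal/mol; taken as the trifluoromethyl member's barrier less the isobutyl member's, the gap is -2.3 kcal/mol in the gas phase and -2.6 kcal/mol in the conductor-like model of toluene, a move of 0.3 kcal/mol. Across 257 counted pairs of 198 reactions in this class, the median size of a barrier's move is 0.6 kcal/mol, that of a gap's move 0.2 kcal/mol; 0.5 kcal/mol or less is the move of eight gaps in ten; 166 of the pairs have a gap that is called in the gas phase: in the conductor-like model of toluene the order is kept in 162 of these, turned round in none and too close to call in 4; the count takes in this pair too. For a further pair of this class, what the gap is in the gas phase serves as the estimate in the conductor-like model of toluene, and eight of ten stay within 0.5 kcal/mol of that; a single barrier is another matter: its median move, 0.6 kcal/mol, is at least twice the gap's, 0.2 kcal/mol; these numbers leave aside how near the continuum model comes to the truth. The gap of this pair moves by 0.3 kcal/mol, which lies within the 0.5 kcal/mol that covers eight cases of ten; and the order stands: the lower barrier is the trifluoromethyl member's in the gas phase and in the conductor-like model of toluene.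

How often such an estimate holds was counted on some computed cases of the class; for further cases it may hold less often.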